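`C/[CH:5]=[S+:8]/[O-:1].O=C(c1ccco1)[CH:6]=[CH2:2]`

Notes to self on this step. On one partner, C5 carries a methyl group and one hydrogen and is double-bonded to S8; S8 holds the formal plus charge, and O1, bonded to S8, holds the formal minus charge. On the other partner, C2 is a bare methylene end double-bonded to C6, and C6 carries one hydrogen and the carbonyl group, whose carbon is joined to a furan ring. The chain C5, S8, O1 has two ends, C5 and O1; the double bond has two ends, C6 and C2.

Written out, the step is `C/[CH:5]=[S+:8]/[O-:1].O=C(c1ccco1)[CH:6]=[CH2:2]>>C[C@@H:5]1[S:8][O:1][CH2:2][C@H:6]1C(=O)c1ccco1`.

As drawn, from left to right, this step is a 1,3-dipolar cycloaddition of a sulfine (a thiocarbonyl oxide) to an alkene.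

Reading the labels across the arrow: two bonds form, C5-C6 and O1-C2. C5-S8 drops to a single bond, and C6-C2 drops to a single bond as well. The drawn product has a five-membered ring made up of C5, S8, O1, C2 and C6, with the methyl group still on C5 and the carbonyl group still on C6. The computed transition state is exo, with the carbonyl group s-trans to the C6-C2 double bond and the reacting atoms in a ring of five atoms.

What is open: how many stages the path has, where the transition state lies, what barrier it carries, and how the two new bonds divide the change between them.

Two conventions for the rest of these notes. What follows is electronic energy at B3LYP-D3(BJ)/def2-SVP in the gas phase wherever nothing else is named, with each barrier counted from the complex of the two partners. By bond order is meant the Wiberg bond order in the IAO basis.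

Now along the path, starting from the reactant end. How many stages does it run in? The path runs in one stage.

The atoms to watch are C5 and C6, then O1 and C2. At 1% of the stretch of the path in which the bonds change the electronic energy at B3LYP-D3(BJ)/def2-SVP in the gas phase is 4.2 kcal/mol above the complex of the two partners, with C5-C6 at 2.87 Å (bond order 0.04), O1-C2 at 2.56 Å (0.07).

Where does the transition state lie? The transition state comes at 49% of the stretch of the path in which the bonds change. Judged by how far the bond changes have come, the transition state is early.

And how high does the saddle point stand? The calculation gives a barrier of 13.6 kcal/mol in electronic energy above the complex of the two partners at B3LYP-D3(BJ)/def2-SVP in the gas phase. Beside that number goes a barrier of 21.9 kcal/mol in electronic energy above the complex of the two partners at ωB97M-V/def2-TZVP//B3LYP-D3(BJ)/def2-SVP in the gas phase.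

Do the two new bonds change in one go or one after the other? C5-C6 reaches half of its change at 62% of the stretch of the path in which the bonds change, and O1-C2 reaches half of its change at 53% of that stretch.

Same four atoms again: C5, C6, O1 and C2. At 50% of the stretch of the path in which the bonds change the electronic energy at B3LYP-D3(BJ)/def2-SVP in the gas phase is 13.7 kcal/mol above the complex of the two partners, with C5-C6 at 2.35 Å (bond order 0.31), O1-C2 at 1.96 Å (0.45). The point at 50% of that stretch is not the path's end: its energy stands 45.9 kcal/mol above the minimum at the product end of the path. The step comes out with a -32.2 kcal/mol reaction energy in electronic energy between the minima at the two ends of the path at B3LYP-D3(BJ)/def2-SVP in the gas phase. Oxidised sulfur needs a larger basis than def2-SVP. B3LYP-D3(BJ)/def2-SVP puts this step's reaction energy too low: on the same geometries ωB97M-V/def2-TZVP gives -28.0 kcal/mol.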